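To get from left to right in `C/[CH:8]=[CH:6]\[CH2:3][O:9]/[CH:4]=[CH:1]/c1ccccn1>>C[C@@H:8]([CH:6]=[CH2:3])[C@H:1](c1ccccn1)[CH:4]=[O:9]`, one bond has to be made and one broken: C1-C8 forms and O9-C3 breaks. The other four changes are double bonds shifting along the same atoms: C1-C4 drops to a single bond, C4-O9 rises to a double bond, C3-C6 rises to a double bond and C6-C8 drops to a single bond.

I read the left side as a chain of six atoms: C1, C4, O9, C3, C6, C8. C1 and C4 are the carbons of one double bond, O9 is the ether oxygen, C3 is a methylene carbon, and C6 and C8 are the carbons of a second double bond. O9 carries a vinyl-type carbon on one side and an allyl-type carbon on the other, so this is an allyl vinyl ether and the change is a Claisen rearrangement. The two ends of the chain, C1 and C8, are the atoms that get joined.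

Now the substituents. C1 bears the pyridine ring, attached through the ring carbon next to the nitrogen, and C8 bears the methyl group. Both stay where they are. On the C1-C4 double bond, O9 and the pyridine ring are drawn on opposite sides. On the C6-C8 double bond, C3 and the methyl group are drawn on the same side.

On the right, C4 and O9 have become an aldehyde group on C1, and C6 and C3 have become a vinyl group on C8, with C3 as its methylene end. C1 and C8 are now neighbouring stereocentres. No hydrogen moves: each labelled carbon carries the same number of hydrogens on both sides. One molecule goes in and one comes out, made of the same atoms.

At the transition state the reacting atoms form a ring of six atoms, a chair. What does it cost to reach that saddle point?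

Energies are electronic, at B3LYP-D3(BJ)/def2-SVP; the barrier is counted from the minimum at the reactant end of the path; each number in a solvent rests on single points at the gas-phase geometries and is set against the gas phase; 0.5 kcal/mol or less counts as about the same. For this Claisen rearrangement the calculation gives a barrier of 25.0 kcal/mol in the gas phase. In acetonitrile the conductor-like model lowers the barrier by 0.9 kcal/mol and SMD lowers it by 0.1 kcal/mol: the second counts as about the same as in the gas phase. In toluene the conductor-like model lowers the barrier by 0.4 kcal/mol and SMD raises it by 0.2 kcal/mol: both count as about the same as in the gas phase. Between the two solvents in the conductor-like model the barrier differs by 0.5 kcal/mol, which counts as about the same. By charge is meant the IAO charge. The labelled atoms are C1, C4, O9, C3, C6 and C8, the chain as drawn, and at them C1-C8 forms, O9-C3 breaks, C4-O9 and C3-C6 rise to double bonds, and C1-C4 and C6-C8 drop to single bonds. The labelled atoms bear 0.15 e more charge, whatever its sign, at the transition state than at the reactant end of the path. In every 100 steps computed alike whose labelled atoms bear over 0.10 e more charge, signs aside, at the transition state, acetonitrile in the conductor-like model lowers the barrier in 64, raises it in 15 and leaves it about the same in 21: this step belongs to the 64 with the lower barrier; in SMD acetonitrile leaves this step's barrier about the same.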